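`CC(C)/[CH:1]=[S+:2]/[O-:7].C/[CH:3]=[CH:5]\C(F)(F)F>>CC(C)[C@H:1]1[S:2][O:7][C@@H:5](C(F)(F)F)[C@H:3]1C`

`CC(C)/[CH:1]=[S+:2]/[O-:7].C/[CH:3]=[CH:5]\c1ccoc1>>CC(C)[C@H:1]1[S:2][O:7][C@@H:5](c2ccoc2)[C@H:3]1C`

The pair shown is made of two reactions of a single class: from left to right as drawn, a 1,3-dipolar cycloaddition of a sulfine (a thiocarbonyl oxide) to an alkene each time.

Both reactions start from the same sulfine, in which C1 carries an isopropyl group and a double bond to S2, with a positive formal charge on S2 and a negative one on O7. Its partner on the left-hand side is in each case an alkene whose C3 bears a methyl group and is double-bonded to C5. On the right-hand side of each stands one molecule, a saturated ring of five atoms running C1, S2, O7, C5, C3 and back to C1, with no formal charges. This ring has two bonds that the left-hand side lacks: C1-C3 and O7-C5. The two double bonds are gone: C1-S2 drops to a single bond, and C3-C5 drops to a single bond. The one group that is changed is the substituent on C5: a trifluoromethyl group in the trifluoromethyl member, a 3-furyl group in the 3-furyl member. On each side this group sits directly on C5, an atom whose bonds change: on the left-hand side an alkene carbon, on the right-hand side a ring carbon bonded to O7.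

One definition serves both members: right-hand side less left-hand side, taken between the separate, relaxed molecules of the two sides; the structures of reactants and products were optimised once, at B3LYP-D3(BJ)/def2-SVP, and both levels use them; a difference of 1.0 kcal/mol or less is too close to call; above that, the lower reaction energy is the more negative or less positive one; the reaction energies compared are electronic ones, for the gas phase.

The trifluoromethyl member's reaction energy at B3LYP-D3(BJ)/def2-SVP amounts to -42.9 kcal/mol, the 3-furyl member's to -41.4 kcal/mol; the trifluoromethyl member's reaction energy is the lower of the two, by 1.5 kcal/mol.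

The reaction energies at B3LYP-D3(BJ)/def2-TZVP are -23.6 kcal/mol (the trifluoromethyl member) and -23.4 kcal/mol (the 3-furyl member); with a difference of 0.2 kcal/mol no lower member is named.

Subtracting the trifluoromethyl member's reaction energy from the 3-furyl member's gives the energy of a formal exchange: the 3-furyl member's reaction forwards, the trifluoromethyl member's backwards.

As the level changes, the trifluoromethyl member's reaction energy shifts by +19.3 kcal/mol, the 3-furyl member's by +18.0 kcal/mol: the difference goes from +1.5 kcal/mol to +0.2 kcal/mol, a change of 1.3 kcal/mol.

For this class the count runs over 480 pairs, which draw on 376 reactions: signs aside, the median is 18.3 kcal/mol for a reaction energy's shift and 0.6 kcal/mol for a difference's change, and 1.5 kcal/mol bounds the change in eight pairs out of ten; 374 pairs can be ranked at B3LYP-D3(BJ)/def2-SVP, and at B3LYP-D3(BJ)/def2-TZVP the ranking is unchanged in 329, reversed in 2 and lost, as too close, in 43; this pair is part of that count.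

In the case of one more pair from this class, carry the difference at B3LYP-D3(BJ)/def2-SVP over unchanged; eight times out of ten the difference at B3LYP-D3(BJ)/def2-TZVP lies within 1.5 kcal/mol of that; the lower member stays the lower in 329 of 374 pairs that can be ranked; the 0.6 kcal/mol of a difference compares with 18.3 kcal/mol for a reaction energy on its own: at least double; what is measured is the change of level, not the error of either level.

Held against that rule, this pair's difference changes by 1.3 kcal/mol, within the rule's 1.5 kcal/mol; the trifluoromethyl member lies lower at B3LYP-D3(BJ)/def2-SVP, while at B3LYP-D3(BJ)/def2-TZVP no lower member can be named.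

How often such an estimate holds was counted on some computed cases of the class; for further cases it may hold less often.

With the geometries unchanged, a better level, ωB97M-V/def2-TZVP, gives reaction energies of -34.2 kcal/mol for the trifluoromethyl member and -34.8 kcal/mol for the 3-furyl member.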